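`[Pd:4]([C@@H:5](C(=O)OC)[CH2:6]c1ccccc1-c1c(N)nc2ncncc2c1)(<-[P:1](c1ccccc1-c1c(OC)cccc1OC)(C1CCCCC1)C1CCCCC1)[Cl:3]`

The organic partner is a methyl ester whose carbon C5 is bonded to Pd4, with the neighbouring C6 bearing H6 and an aryl ring. That ring carries an amino pyridopyrimidine at its ortho position. The step reads: `[Pd:4]([C@@H:5](C(=O)OC)[CH2:6]c1ccccc1-c1c(N)nc2ncncc2c1)(<-[P:1](c1ccccc1-c1c(OC)cccc1OC)(C1CCCCC1)C1CCCCC1)[Cl:3]>>[PdH:4]<-1([Cl:3])(<-[CH:6](=[CH:5]1C(=O)OC)c1ccccc1-c1cc2c(nc1N)ncnc2)<-[P:1](C1CCCCC1)(C1CCCCC1)c1c(cccc1)-c1c(OC)cccc1OC`

What happens here is the loss of a beta hydrogen from a palladium alkyl to the metal. An arrow in the drawing marks a ligand atom that lends electrons to the metal, and neighbouring carbons with arrows are held side-on as one unit. The coordinates and energies were taken from a neural network potential named OrbMol v2. In the starting complex Pd4 holds a dimethoxybiphenylyl dicyclohexylphosphine and chloride. At the start H6 and C6 are held by Pd4 in an agostic contact, which the drawing does not show. By the drawing, Pd4-H6 forms, and C6-H6 breaks; C6 joins Pd4 as part of the bound alkene. At the start C5 stands across Pd4 from P1, at the end the former H6 from Cl3, and no rearranged form was calculated. At the end the two groups on the bound alkene stand on opposite sides of the double bond.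

A blind forecast, given the drawing, the type of step and a note on the start, and no number, reasoned that the start already lay well along the path, with neither rotation nor ligand loss needed and the only cost that of moving H6 from carbon to metal. It judged the neutral divalent metal, its vacant site held only by a weak contact, electrophilic enough to pull on the C6-H6 bond. It saw C5 opposite P1 as a poor arrangement, two strong donors sharing one axis, which weakened the bond from Pd4 to C5 and eased its conversion into a side-on alkene hold, while H6 arrived opposite chloride, a weak donor that suited a hydride. The ester on C5, it reasoned, made a stabilised, less donating alkyl that held somewhat more tightly and could slow the step slightly. Against that it set the developing alkene, conjugated with ester and aryl ring and able to accept back-donation, along with a weak benzylic C6-H6 bond, and it gave the bulky phosphine little weight, as the step changed the geometry little. It therefore anticipated a small barrier, with a saddle that had H6 almost bonded to Pd4, slightly beyond a normal hydride distance, and C6-H6 substantially stretched.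

OrbMol v2 approximates ωB97M-V/def2-TZVPD; a small network trained at that level on like steps corrected its electronic energies. Electronic energies contain no zero-point energy, while a hydrogen moves in this step. The scale is gas-phase electronic energy, from the starting form. The calculation returns a climb of 2.4 kcal/mol to the saddle point. The barrier rests on one starting conformer. The forecast of 4.5 kcal/mol for the barrier lay 2.1 kcal/mol too high. The end lies at -0.2 kcal/mol against the start, which counts as level. One barrier of the step, forward or back, lies near the method's error.

In the starting form Pd4-C6 is 2.24 Å, at the top of the barrier 2.23 Å. At the top of the barrier Pd4-C5 reads 2.17 Å; it is 2.06 Å in the starting form and 2.30 Å in the final form. C5-C6 is 1.41 Å at the top of the barrier, against 1.47 Å in the starting form and 1.36 Å in the final form. Pd4-P1 is 2.30 Å at the top of the barrier, against 2.36 Å in the starting form and 2.25 Å in the final form. Pd4-Cl3 moves from 2.33 Å in the starting form to 2.37 Å at the top of the barrier and to 2.42 Å in the final form. At the top of the barrier Pd4-H6 is 1.53 Å, in the final form 1.52 Å. The forecast of 1.61 Å for Pd4-H6 in the transition state turned out 0.08 Å too long. The angle C6-H6-Pd4 is 88° at the top of the barrier and 71° in the final form. C6-H6 is 1.23 Å in the starting form and 1.66 Å at the top of the barrier. The guess for C6-H6 in the transition structure, 1.52 Å, came out 0.14 Å too short.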